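`CO[C:4]1=[N:9][C@H:2](C2OCCO2)[CH2:8]1>>CO[C:4](/[N:9]=[CH:2]/C1OCCO1)=[CH2:8]`

`CO[C:4]1=[N:9][C@H:2](c2cccc(C#N)c2)[CH2:8]1>>CO[C:4](/[N:9]=[CH:2]/c1cccc(C#N)c1)=[CH2:8]`

One class holds both reactions shown: taken from left to right as drawn, either one is a four-electron ring opening of a 1-azetine.

Same in both: a methoxy group on C4, and the same four atoms carrying the bond changes, C4, N9, C2 and C8. Left-hand side of the 1,3-dioxolan-2-yl member and of the 3-cyanophenyl member alike: a four-membered ring of those atoms, with a C4-N9 double bond, C8 as the ring methylene, and C2 holding one hydrogen and the group. Right-hand side: an open chain running C8, C4, N9, C2.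

Bond changes, told once for both members: C8-C2 breaks, and the ring is gone. C8-C4 rises to a double bond, leaving C8 as a terminal methylene. N9-C2 rises to a double bond. C4-N9 drops to a single bond.

The changed group is the one on C2. The 1,3-dioxolan-2-yl member has a saturated five-membered ring with two oxygens there, bonded to C2 through the carbon between those oxygens. The 3-cyanophenyl member has a benzene ring there, with the cyano group further off, meta to the attachment. On each side of each reaction the group sits directly on C2, an atom whose bonds change: an end of C8-C2 on the left, the carbon end of the N9-C2 double bond on the right.

At neither level is a structure relaxed again: reactants and products stand as optimised at B3LYP-D3(BJ)/def2-SVP; reaction energies are ranked with their signs, the more negative being the lower, and not ranked at 1.0 kcal/mol or less apart; what is compared throughout is the electronic reaction energy in the gas phase; one definition serves both members: right-hand side less left-hand side, taken between the reactant and the product, each at its lowest located minimum.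

At M06-2X/def2-TZVP the 1,3-dioxolan-2-yl member shows a reaction energy of 7.0 kcal/mol, the 3-cyanophenyl member one of -0.9 kcal/mol; the 3-cyanophenyl member's reaction energy is the lower of the two, by 7.9 kcal/mol.

The 1,3-dioxolan-2-yl member's reaction energy at ωB97M-V/def2-TZVP amounts to 9.1 kcal/mol, the 3-cyanophenyl member's to 1.8 kcal/mol; the two differ by 7.3 kcal/mol, with the 3-cyanophenyl member the lower.

The 3-cyanophenyl member's reaction energy less the 1,3-dioxolan-2-yl member's equals the energy of an exchange on paper, in which the 3-cyanophenyl member's reaction runs forwards and the 1,3-dioxolan-2-yl member's backwards.

Putting ωB97M-V/def2-TZVP in place of M06-2X/def2-TZVP shifts the 1,3-dioxolan-2-yl member's reaction energy by +2.1 kcal/mol and the 3-cyanophenyl member's by +2.7 kcal/mol; the difference reads -7.9 kcal/mol at M06-2X/def2-TZVP and -7.3 kcal/mol at ωB97M-V/def2-TZVP and so changes by 0.6 kcal/mol.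

The count for this class covers 399 pairs built from 336 reactions: this change of level shifts a reaction energy by 2.1 kcal/mol and the difference within a pair by 0.2 kcal/mol, median sizes; in eight pairs out of ten the difference changes by at most 0.6 kcal/mol; of 296 pairs with a lower member at M06-2X/def2-TZVP, that member is still the lower at ωB97M-V/def2-TZVP in 273, the other one in none, and the call is too close in 23; that count includes this pair.

If a further pair from the class is to be judged, carry the difference at M06-2X/def2-TZVP over unchanged; eight times out of ten the difference at ωB97M-V/def2-TZVP lies within 0.6 kcal/mol of that; the lower member stays the lower in 273 of 296 pairs that can be ranked; one reaction energy alone shifts by 2.1 kcal/mol in the median, at least double the 0.2 kcal/mol of a difference; agreement between the two settings is counted; the accuracy of either level is a separate matter.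

The rule, applied to this pair, misses by 0.6 kcal/mol, within the 0.6 kcal/mol allowed; at M06-2X/def2-TZVP as at ωB97M-V/def2-TZVP, the lower reaction energy belongs to the 3-cyanophenyl member.

How often such an estimate holds was counted on some computed cases of the class; for further cases it may hold less often.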